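`CC(=O)[CH:6]=[N+:5]=[N-:9].CC[CH:3]=[S:7]`

Which bonds have to be made and broken among C6, N5, N9, C3 and S7 in `CC(=O)[CH:6]=[N+:5]=[N-:9].CC[CH:3]=[S:7]>>CC[C@@H:3]1[N:9]=[N:5][C@@H:6](C(C)=O)[S:7]1`, and what does each reacting atom bear? The step drawn here, read from left to right, is a 1,3-dipolar cycloaddition of a diazo compound to a thiocarbonyl group. Two bonds have to be made, C6-S7 and N9-C3, and none has to be broken. C6-N5 drops to a single bond, and S7-C3 drops to a single bond. N5 and N9 are joined by a double bond as drawn in the diazo compound, and by a double bond as drawn in the product.

The diazo compound is `CC(=O)[CH:6]=[N+:5]=[N-:9]`. Its three-atom unit runs from C6 through N5 to N9, with N5 carrying a formal positive charge and N9 a formal negative charge. C6 bears one hydrogen and an acetyl group, and no bond of the acetyl group is among those that change. The partner is the thioaldehyde `CC[CH:3]=[S:7]`. Its C3 bears one hydrogen and an ethyl group and is joined by a double bond to S7, which has no other neighbour. The two ends of the three-atom unit take up the new bonds: C6 joins the sulfur end of the thiocarbonyl group, and N9 joins its carbon end. N5, the middle atom, gains no new neighbour.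

The product `CC[C@@H:3]1[N:9]=[N:5][C@@H:6](C(C)=O)[S:7]1` has a new five-membered ring of C3, N9, N5, C6 and S7, and it carries no formal charges. S7 now links the two ring carbons; C3 keeps its ethyl group and C6 its acetyl group, and each of the two is drawn as a stereocentre. Both barriers are electronic energies in the gas phase, counted from the separated molecules, on geometries from B3LYP-D3(BJ)/def2-SVP. At M06-2X/def2-TZVP this step's barrier is 9.9 kcal/mol, at ωB97M-V/def2-TZVP 9.1 kcal/mol: a move by -0.8 kcal/mol. The 30 steps of its class computed alike show -1.0 kcal/mol in the median for that change, eight of ten between -1.6 kcal/mol and -0.4 kcal/mol: this step lies inside that span. The barrier at M06-2X/def2-TZVP with the class's median added came within 0.6 kcal/mol of the barrier at ωB97M-V/def2-TZVP in eight of ten or more of these steps: allow for as much on a next step of the class. For this step the sum is 8.9 kcal/mol and the barrier at ωB97M-V/def2-TZVP 9.1 kcal/mol: 0.2 kcal/mol apart, within the allowance; with nothing added the two barriers lie 0.8 kcal/mol apart; this step is itself among the 30 steps counted.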